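As a synthetic chemist, I start with the drawing: `CC[C:1]#[N+:8][S-:2].C1CC[C:3](=[O:9])C1>>CC[C:1]1=[N:8][S:2][C:3]2(CCCC2)[O:9]1`. An ethyl group sits on C1, which is triply bonded to N8, and N8 carries S2, the atom with the formal negative charge. C3 is a carbonyl carbon, double-bonded to O9, with a ring methylene group on each side. That ring has five members. As drawn, from left to right, this step is a 1,3-dipolar cycloaddition of a nitrile sulfide to a carbonyl group. Partner A is `CC[C:1]#[N+:8][S-:2]`, which bears C1, S2 and N8, and partner B is `[O:9]=[C:3]1CCCC1`, which bears C3 and O9.

Two bonds form, C1-O9 and S2-C3, and they tie C1, N8, S2, C3 and O9 into one new ring. As drawn, C1-N8 goes from triple to double, and O9-C3 drops to a single bond. No hydrogen moves and nothing leaves. So what do I want to know? How far have these bonds come at the transition state, which partner gives up electrons, what does the bending cost, and how high is the barrier?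

In the calculation, the path runs in one stage, through a saddle point with a single imaginary frequency of 403i cm-1. That structure has lengths of 1.91 Å for C1-O9 and 2.57 Å for S2-C3 at the transition state. The closed ring has C1-O9 measuring 1.36 Å at the product end of the path and S2-C3 measuring 1.89 Å. The charges are IAO charges and the bond orders are of Wiberg's kind, in the IAO basis, at B3LYP-D3(BJ)/def2-SVP. Bond by bond, the bond order of C1-O9 at the transition state, 0.34, and that of S2-C3, 0.36, are about the same. The drawn multiple bonds show C1-N8 with a bond order of 2.22 at the transition state and O9-C3 with a bond order of 1.49. The two forming bonds have made 36% of their change in bond order on average. The step also has a synchronicity of 0.91 at the transition state. This is an early transition state.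

Now the electrons. Partner A has given up 0.10 e of charge at the transition state, and partner B has taken up 0.10 e of charge at the transition state. What follows is electronic energy at ωB97M-V/def2-TZVP on geometries from B3LYP-D3(BJ)/def2-SVP in the gas phase, with each barrier counted from the separated molecules, wherever nothing else is named. On the orbital side, the gap from the HOMO of partner B to the LUMO of partner A at B3LYP-D3(BJ)/def2-SVP, 6.4 eV, is larger than the gap from the HOMO of partner A to the LUMO of partner B at B3LYP-D3(BJ)/def2-SVP, 5.1 eV.

What does it cost to bend each partner into shape? The electronic distortion energy of partner A at B3LYP-D3(BJ)/def2-SVP in the gas phase, 21.3 kcal/mol, is larger than that of partner B, 9.7 kcal/mol. The bent partners meet with an electronic interaction energy of -27.8 kcal/mol between the two distorted partners at the transition state at B3LYP-D3(BJ)/def2-SVP in the gas phase.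

How high is the climb? The calculation gives a barrier that comes to 6.5 kcal/mol above the separated molecules, in electronic energy at ωB97M-V/def2-TZVP//B3LYP-D3(BJ)/def2-SVP in the gas phase. And where does the step end? It closes with a reaction energy that comes to -36.8 kcal/mol between the separate, relaxed molecules of the two sides, in electronic energy at ωB97M-V/def2-TZVP//B3LYP-D3(BJ)/def2-SVP in the gas phase.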